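Two small molecules meet in this step. One, `C[CH:5]=[N+:4]=[N-:9]`, is a chain of C5, N4 and N9, and C5 carries a methyl group and one hydrogen. The other, `[CH:6]#[C:7]COC`, holds a triple bond between C6 and C7, with a hydrogen on C6 and a methoxymethyl group on C7. This pair is the methyl member. In the hydrogen member, `[CH2:5]=[N+:4]=[N-:9]` takes the place of the methyl-bearing chain, with a hydrogen on C5 where the methyl group stood. The molecule with the triple bond stays as it is.

What must happen can be read from the drawing of the methyl member: `C[CH:5]=[N+:4]=[N-:9].COC[C:7]#[CH:6]>>COC[C:7]1=[CH:6][C@H:5](C)[N:4]=[N:9]1`. C5-C6 forms and N9-C7 forms, and a ring of five atoms closes. C5-N4 drops to a single bond, and C6-C7 drops to a double bond. C6 keeps its hydrogen, C7 keeps the methoxymethyl group, and N4 and N9 stay joined inside the ring. The hydrogen member runs the same way, with the same labels: `[CH2:5]=[N+:4]=[N-:9].COC[C:7]#[CH:6]>>COC[C:7]1=[CH:6][CH2:5][N:4]=[N:9]1`. The group that varies sits on C5, an atom that gains a bond.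

What does exchanging hydrogen for methyl at that atom do to the barrier? What follows is electronic energy at ωB97M-V/def2-TZVP on geometries from B3LYP-D3(BJ)/def2-SVP in the gas phase, with each barrier counted from the separated molecules, wherever nothing else is named. From the hydrogen member to the methyl member the barrier in electronic energy above the separated molecules at ωB97M-V/def2-TZVP//B3LYP-D3(BJ)/def2-SVP in the gas phase goes down by 2.4 kcal/mol, from 14.7 kcal/mol to 12.3 kcal/mol.

What do the two transition states look like? For the atoms and bonds there, the charges are IAO charges and the bond orders are of Wiberg's kind, in the IAO basis, at B3LYP-D3(BJ)/def2-SVP. On the position along the path, the transition state is early in both members.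

C5-C6 is the new bond at the atom that carries the change, and N9-C7 is the other new bond. How far has each come in the two members, and what charges sit on N9, C6 and C7? The two members are about the same in the share of its change in bond order that C5-C6 has made, the share of its change in bond order that N9-C7 has made, the charge on N9, the charge on C6 and the charge on C7, all at the transition state.

Now C5 itself. What charge does it carry at the saddle point in each member? The charge on C5 at the transition state of the hydrogen member, -0.29 e, is more negative than that at the transition state of the methyl member, -0.12 e.

Where does each member end? The drawn products are `COCC1=C[C@H](C)N=N1` and `COCC1=CCN=N1`, each with its ring of five atoms closed. The reaction energy in electronic energy between the separate, relaxed molecules of the two sides at ωB97M-V/def2-TZVP//B3LYP-D3(BJ)/def2-SVP in the gas phase for the hydrogen member, -58.9 kcal/mol, is higher than that for the methyl member, -60.7 kcal/mol.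

The two barriers can be read once again from the method that gave the geometries. The barrier in electronic energy above the separated molecules at B3LYP-D3(BJ)/def2-SVP in the gas phase for the hydrogen member, 11.3 kcal/mol, is higher than that for the methyl member, 9.1 kcal/mol.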